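Bonds to make and break, read off `C[C:4](O)([C-:9]=[NH2+:1])[CH2:7]C#N>>C/[C:4](O)=[C:9](/[NH2:1])[CH2:7]C#N`: C7-C9 and C7-C4. In this step a carbon-carbon bond forms, a carbon-carbon bond breaks, a carbon-carbon single bond becomes a double bond and a carbon-nitrogen double bond becomes a single bond; the steps of its class, steps that start from one molecule, taken from a public data set and computed anew, all share this pattern of bonds between the same elements. Of a structure only the changing bonds, and which of them have an atom in common, decide on membership; 10 non-hydrogen atoms is the largest member's size.

The reactant is built around C4, which carries a methyl group, a hydroxyl group, the methylene carbon C7 and C9. C7 bears two hydrogens and the cyano group. C9 has no hydrogen: it is bonded to C4 and N1, and the drawing gives it a formal negative charge. N1 is double-bonded to C9, has two hydrogens and carries the formal positive charge, so the two charges sit on neighbouring atoms and the molecule as a whole is neutral. C7 swaps its carbon neighbour: C7-C4 breaks and C7-C9 forms, which takes the methylene carbon and its cyano group from C4 over to C9. In the same step C4-C9 rises to a double bond and C9-N1 drops to a single bond. At the saddle point three of the four labelled atoms form a ring, and the other labelled atom lies outside it. The product `C/[C:4](O)=[C:9](/[NH2:1])[CH2:7]C#N` has no formal charges; its new double bond joins C4, now bearing the methyl and hydroxyl groups, to C9, now bearing an amino group and the cyano-bearing methylene C7.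

The geometries come from B3LYP-D3(BJ)/def2-SVP; the barriers, electronic energies in the gas phase, count from the minimum at the reactant end of the path. Between M06-2X/def2-TZVP and ωB97M-V/def2-TZVP this step's barrier moves by +1.2 kcal/mol: from 37.0 kcal/mol to 38.2 kcal/mol. In its class, 137 steps computed alike, the same change comes to +2.1 kcal/mol in the median and to between +1.2 kcal/mol and +2.8 kcal/mol in eight of ten: this step lies at the lower edge of that span. What to allow for on a next step of this class computed alike: 0.9 kcal/mol around the barrier at M06-2X/def2-TZVP with the class's median added, as in eight of ten or more of these steps. Left as it stands, this step's 37.0 kcal/mol at M06-2X/def2-TZVP lies 1.2 kcal/mol from its barrier at ωB97M-V/def2-TZVP; with the median added the sum reads 39.1 kcal/mol and misses by 0.9 kcal/mol: within the allowance. This step is one of the 137 steps counted.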